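What happens when these two molecules react, and how high is the pass they have to cross?

Let us begin at the reactant end of the path, where both molecules still stand as drawn, and write the whole step out: `C[C:7]#[N+:4][N-:9]c1ccccc1.N#CC[CH:1]=[CH2:3]>>C[C:7]1=[N:4][N:9](c2ccccc2)[C@@H:1](CC#N)[CH2:3]1`. Take the left-hand molecule atom by atom. C7 carries a methyl group and is drawn with a triple bond to N4. N4 bears a formal plus charge and is joined to N9, which bears a formal minus charge and a phenyl group. The partner is a short chain: C1 and C3 share a double bond, C3 is a methylene end, and C1 carries a methylene link to a cyano group.

Now read the right-hand side. The product holds a ring of five atoms and no formal charges. Walk round it by its labels: C7, N4, N9, C1, C3, and back to C7. Two bonds form, C7-C3 and N9-C1. C3-C1 drops to a single bond. C7-N4 is drawn triple on the left and double on the right. The cyano group and the phenyl group stand outside the ring.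

The step drawn here, read from left to right, is a 1,3-dipolar cycloaddition of a nitrile imine to an alkene.

Before any figure, we need the terms of the account. Energies are given in electronic energy at B3LYP-D3(BJ)/def2-SVP in the gas phase and a barrier is counted from the complex of the two partners, unless something else is named. The charges are IAO charges and the bond orders are of Wiberg's kind, in the IAO basis.

Now we set off along the path and watch two pairs of atoms, C7 with C3 and N9 with C1, the atoms of the two new bonds. At 25% of the stretch of the path in which the bonds change, the electronic energy at B3LYP-D3(BJ)/def2-SVP in the gas phase is 8.5 kcal/mol above the complex of the two partners, with C7-C3 at 2.31 Å (bond order 0.22), N9-C1 at 2.58 Å (0.15).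

Where on the path does the transition state lie? The transition state comes at 29% of the stretch of the path in which the bonds change.

And how high does it stand? The calculation gives a barrier of 8.6 kcal/mol above the complex of the two partners, in electronic energy at B3LYP-D3(BJ)/def2-SVP in the gas phase, and alongside it a barrier of 11.2 kcal/mol above the complex of the two partners, in electronic energy at ωB97M-V/def2-TZVP//B3LYP-D3(BJ)/def2-SVP in the gas phase.

Does that make it early or late? Early or late is judged here by the bond orders: on average the two forming bonds have come 22% of their way at the transition state (early under 40%, late over 60%), which makes it early; the place on the way, in per cent of the stretch, is a second measure. Along the path the bonds change in one stage.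

Go on along the path and look again at the atoms of C7-C3 and N9-C1. At 74% of the stretch of the path in which the bonds change, the electronic energy at B3LYP-D3(BJ)/def2-SVP in the gas phase is 20.3 kcal/mol below the complex of the two partners, with C7-C3 at 1.60 Å (bond order 0.92), N9-C1 at 2.07 Å (0.64).

Mind you, the point at 74% of that stretch is not the path's end: its energy stands 34.4 kcal/mol above the minimum at the product end of the path. The step as a whole carries a -54.7 kcal/mol reaction energy between the minima at the two ends of the path, in electronic energy at B3LYP-D3(BJ)/def2-SVP in the gas phase.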